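Note to self, the bonds to be made and broken, label by label, in this one: `CO[C:4]1=[C:1](C2CCC2)[CH2:3][S:7](=O)(=O)[CH2:2]1>>CO[C:4]([C:1](C1CCC1)=[CH2:3])=[CH2:2].O=[S:7]=O`. As drawn, from left to right, this step is a cheletropic loss of sulfur dioxide from a 3-sulfolene to a diene. Two bonds break outright: C3-S7 and C2-S7, the pair that ties the sulfur to the carbons on either side of it. Nothing new gets connected anywhere, and that's worth remembering when I reread this: every other change on the list is a change of order between carbons that are already bonded.

Now the reactant, going around its five-membered ring: C1, C3, S7, C2, C4, and back to C1 through the ring's one carbon-carbon double bond, C1-C4. S7 carries two oxygens, each drawn with a double bond, and its remaining two bonds go to C3 and C2. C3 and C2 are both methylene carbons with two hydrogens apiece and no substituent. C3 is bonded to C1 and C2 is bonded to C4, which makes the two sides of the sulfur different as drawn.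

The substituents are all on the alkene carbons, and neither of those carbons bears a hydrogen. C4 has a methoxy group, attached through its oxygen. C1 has a cyclobutyl group, a four-membered carbon ring attached through one of its ring carbons. No bond within either group is on the list of changes.

The organic product is open-chain, and it's where the order changes show up. C3-C1 rises to a double bond, C4-C2 rises to a double bond, and C1-C4 drops to a single bond. C3 and C2 are now terminal methylene carbons, with the methoxy group still on C4 and the cyclobutyl group still on C1. S7 ends up in a separate molecule, sulfur dioxide, with both of its oxygens.

Both barriers count from the reactant at its lowest located minimum, at B3LYP-D3(BJ)/def2-SVP, with geometries and harmonic frequencies of that level, as an ideal gas at 298.15 K and 1 atm; in this class one molecule passes through the saddle point. Added here are the changes in zero-point energy and thermal enthalpy and the entropy term, which is minus the temperature times the change in entropy. This reaction's barrier: 17.6 kcal/mol in electronic energy, 16.3 kcal/mol in free energy; the correction is -1.3 kcal/mol. In the 488 reactions counted for this class the median correction is -2.6 kcal/mol, four in five from -3.3 kcal/mol to -1.8 kcal/mol; here it lies over that range. Taking 2.6 kcal/mol off the electronic barrier of each of these reactions gave the one in free energy to within 0.8 kcal/mol in at least four cases in five: the margin to keep. Here: 17.6 kcal/mol less 2.6 kcal/mol leaves 15.0 kcal/mol, against 16.3 kcal/mol computed: 1.3 kcal/mol apart, outside the margin. On the same geometries the more reliable ωB97M-V/def2-TZVP gives this step an electronic barrier of 31.7 kcal/mol.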